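Question: what happens, bond by bond, in the step `O=[N+]([O-])[C@H:5]1[CH:7]=[N:4][CH2:8]1>>O=[N+]([O-])/[CH:5]=[CH:7]/[N:4]=[CH2:8]`, and how high is its barrier?

C5-C8 breaks, C5-C7 rises to a double bond, N4-C8 rises to a double bond, and C7-N4 drops to a single bond. No bond forms between atoms that were apart. The reactant is a four-membered ring. C5 carries the nitro group and one hydrogen, C7 carries one hydrogen, and C8 is a methylene carbon bonded to N4. In the product `[CH2:8]=[N:4]/[CH:7]=[CH:5]/[N+](=O)[O-]` the chain runs C5, C7, N4, C8, with the nitro group on C5 and a methylene end at C8. Every bond of the ring therefore takes part: one breaks, and the other three change their order. As drawn, from left to right, this step is a four-electron ring opening of a 1-azetine.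

How long is the breaking bond at the saddle point? The optimised structures show a C5-C8 distance of 1.56 Å at the reactant end of the path and a C5-C8 distance of 2.09 Å at the transition state. Bond orders are Wiberg bond orders in the IAO basis and charges are IAO charges, at B3LYP-D3(BJ)/def2-SVP. How far has this bond come, and where do the other three stand? C5-C8 has made 45% of its change in bond order at the transition state. The same structure has C5-C8 with a bond order of 0.56. The other three ring bonds appear as C5-C7 with a bond order of 1.26, N4-C8 with a bond order of 1.35 and C7-N4 with a bond order of 1.64.

Do the bonds change in one stage along the path, and where between reactant and product does the saddle point lie? Along the path the bonds change in one stage. This is a central transition state.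

The nitro group stands on one end of the breaking bond and the methylene carbon forms the other end. What happens to the charge on these two carbons? For C5 the calculation has -0.10 e on C5 at the reactant end of the path, then -0.17 e on C5 at the transition state. For C8 it has -0.12 e on C8 at the reactant end of the path, then -0.06 e on C8 at the transition state.

That leaves the energy. The level is ωB97M-V/def2-TZVP//B3LYP-D3(BJ)/def2-SVP in the gas phase and the energies are given in electronic energy, unless something else is named; a barrier is counted from the minimum at the reactant end of the path. How high is the climb to the saddle point? The calculation gives a 32.3 kcal/mol barrier in electronic energy above the minimum at the reactant end of the path at ωB97M-V/def2-TZVP//B3LYP-D3(BJ)/def2-SVP in the gas phase. Does a solvent move this barrier? Going from the gas phase to the SMD (solvation model based on density) continuum model of acetonitrile at B3LYP-D3(BJ)/def2-SVP, in electronic energy, moves the barrier, counted from the reactant at its lowest located minimum, by 0.7 kcal/mol, which counts as about the same. Where does the step end? The open-chain product lies at a reaction energy of -4.7 kcal/mol in electronic energy between the minima at the two ends of the path at ωB97M-V/def2-TZVP//B3LYP-D3(BJ)/def2-SVP in the gas phase.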